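How far does the barrier of a step like this one move from one kind of calculation to another?

Start with what the drawing puts at the reacting atoms: `CC(=O)[C:7]#[N+:3][S-:9].CC[C:8](C1CC1)=[O:1]>>CC[C@@:8]1(C2CC2)[S:9][N:3]=[C:7](C(C)=O)[O:1]1`.

The step drawn here, read from left to right, is a 1,3-dipolar cycloaddition of a nitrile sulfide to a carbonyl group.

Take the nitrile sulfide, `CC(=O)[C:7]#[N+:3][S-:9]`, from one end to the other. Its chain runs through C7, N3 and S9. C7 is joined to N3 by a triple bond, and on its other side it carries an acetyl group, whose carbonyl carbon stands directly next to C7. N3 bears the formal positive charge and has no substituent of its own. S9 is the end of the chain, bonded to N3 alone, and bears the formal negative charge. The partner, `CC[C:8](=[O:1])C1CC1`, is a ketone. Its carbonyl carbon, C8, carries an ethyl group and a cyclopropyl group, and its carbonyl oxygen, O1, is bonded to C8 alone. C7 and C8 bear no hydrogen atom.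

Now the changes. Two bonds form: C7-O1 joins the carbon of the nitrile sulfide to the oxygen of the ketone, and S9-C8 joins the sulfur to the carbon of the ketone. In the same step the C7-N3 triple bond drops to a double bond, and the O1-C8 double bond drops to a single bond. The product, `CC[C@:8]1(C2CC2)[O:1][C:7](C(C)=O)=[N:3][S:9]1`, holds a new five-membered ring of O1, C7, N3, S9 and C8, and N3 and S9 carry no formal charge in it. C8 now bears O1, S9, the ethyl group and the cyclopropyl group, and it is a stereocentre.

Barriers from the separated molecules, in electronic energy, in the gas phase, on geometries optimised at B3LYP-D3(BJ)/def2-SVP.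

Between B3LYP-D3(BJ)/def2-SVP and B3LYP-D3(BJ)/def2-TZVP this step's barrier moves by +3.7 kcal/mol: from 4.3 kcal/mol to 8.0 kcal/mol.

Of its class 35 steps are computed alike: for them that move has a median of +3.3 kcal/mol, and eight of ten lie between +2.2 kcal/mol and +4.2 kcal/mol: this step lies inside that span.

Add the class's median to a barrier at B3LYP-D3(BJ)/def2-SVP: in eight of ten or more of these steps the sum lay within 1.1 kcal/mol of the barrier at B3LYP-D3(BJ)/def2-TZVP; on a next step of the class allow for as much.

For this step the sum is 7.6 kcal/mol and the barrier at B3LYP-D3(BJ)/def2-TZVP 8.0 kcal/mol: 0.4 kcal/mol apart, within the allowance; with nothing added the two barriers lie 3.7 kcal/mol apart; this step is one of the 35 steps counted.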